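I read the structures before anything else. `CN(C)C(=O)[CH:2]=[N+:1]=[N-:4]` is the diazo compound. C2 carries one hydrogen and the dimethylamide group, whose carbonyl carbon is bonded straight to C2. N1 stands between C2 and the terminal N4. `CCOC[C:3]#[CH:9]` is the alkyne. C3 carries the ethoxymethyl chain through its methylene carbon. C9 is the terminal alkyne carbon and carries one hydrogen. Each molecule has one reacting end with a group on it and one end without.

The chain C2, N1, N4 has to close onto the two alkyne carbons. That makes a ring of five atoms, and two bonds form. I see two ways to pair the ends.

I write down one pairing: `CN(C)C(=O)[CH:2]=[N+:1]=[N-:4].CCOC[C:3]#[CH:9]>>CCOC[C:3]1=[CH:9][N:4]=[N:1][C@H:2]1C(=O)N(C)C`. This is the substituted carbon at carbon path. C2-C3 forms and N4-C9 forms. The carbon with the chain ends up bonded to the carbon with the amide.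

I write down the other pairing: `CN(C)C(=O)[CH:2]=[N+:1]=[N-:4].CCOC[C:3]#[CH:9]>>CCOC[C:3]1=[CH:9][C@@H:2](C(=O)N(C)C)[N:1]=[N:4]1`. This is the substituted carbon at nitrogen path. C2-C9 forms and N4-C3 forms. The carbon with the chain ends up bonded to N4.

On both paths C2-N1 drops to a single bond. C3 and C9 stay joined, drawn as a double bond in each product. The atoms are the same on both paths, and the pairing is what differs.

Before any number, I set down a blind forecast made from the structures alone. The forecaster reasoned that C2 would be the nucleophilic end of the diazo unit and N4 the small end. It reasoned that the ethoxymethyl chain would leave C9 with the larger lobe of the empty orbital and the more open position. The forecaster expected that C2 would pair with C9 and N4 with C3. The forecaster argued that the opposite pairing would push the amide and the chain toward each other and would mismatch the orbital coefficients. The forecaster expected that the substituted carbon at nitrogen path would have the lower barrier.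

Unless something else is named, an energy here is an electronic energy at ωB97M-V/def2-TZVP on geometries from B3LYP-D3(BJ)/def2-SVP in the gas phase and a barrier is counted from the separated molecules. On the two barriers, the blind forecast that the substituted carbon at nitrogen path would have the lower barrier does not hold: the barrier in electronic energy above the separated molecules at ωB97M-V/def2-TZVP//B3LYP-D3(BJ)/def2-SVP in the gas phase on the substituted carbon at carbon path, 19.0 kcal/mol, and that on the substituted carbon at nitrogen path, 20.0 kcal/mol, are about the same.

Now the gap itself. The barrier in electronic energy above the separated molecules at ωB97M-V/def2-TZVP//B3LYP-D3(BJ)/def2-SVP in the gas phase of the substituted carbon at nitrogen path and that of the substituted carbon at carbon path lie 1.0 kcal/mol apart, which counts as about the same. That leaves one call to make on the fork. The substituted carbon at carbon path and the substituted carbon at nitrogen path lie too close to name a winner.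

I turn to the transition states. On each path the reacting atoms form a ring of five atoms. Each is s-trans, with the carbonyl oxygen on the side of its bond to C2 away from the double bond C2-N1.

Now the bonds. By bond order is meant the Wiberg bond order in the IAO basis, at B3LYP-D3(BJ)/def2-SVP. How far has each new bond come? I begin with the pair C2-C3 and N4-C9. C2-C3 has made 31% of its change in bond order at the transition state of the substituted carbon at carbon path, and N4-C9 has made 26% of its change in bond order. I repeat this for the pair C2-C9 and N4-C3. C2-C9 has made 31% of its change in bond order at the transition state of the substituted carbon at nitrogen path, and N4-C3 has made 22% of its change in bond order.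

I set the paths side by side. The mean share of their change in bond order that the two forming bonds have made at the transition state of the substituted carbon at carbon path, 28%, and that at the transition state of the substituted carbon at nitrogen path, 27%, are about the same. On the position along each path, the transition state is early in both paths. How evenly do the two new bonds move? The synchronicity at the transition state of the substituted carbon at carbon path, 0.91, is larger than that at the transition state of the substituted carbon at nitrogen path, 0.82.

I go on to the products. Each has its ring closed and the amide still on C2. The reaction energy in electronic energy between the separate, relaxed molecules of the two sides at ωB97M-V/def2-TZVP//B3LYP-D3(BJ)/def2-SVP in the gas phase on the substituted carbon at carbon path, -52.5 kcal/mol, and that on the substituted carbon at nitrogen path, -52.0 kcal/mol, are about the same.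

One pair of barriers remains, and the calculation has it on the same structures. The barrier in electronic energy above the separated molecules at B3LYP-D3(BJ)/def2-SVP in the gas phase on the substituted carbon at nitrogen path, 15.0 kcal/mol, is higher than that on the substituted carbon at carbon path, 12.6 kcal/mol.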